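Consider the rearrangement `C[C:9]1(O)[C:5](=O)[CH:8]=[CH:3][NH:4]1>>C[C:9]1(O)[CH:3]([CH:8]=[C:5]=O)[NH:4]1`, in which a five-membered ring gives way to a three-membered one that carries a ketene side chain. The level is B3LYP-D3/TZVP in the gas phase and the energies are given in electronic energy, unless something else is named; a barrier is counted from the reactant as the data set optimised it on its own. The RGD1 data set gives the energies, at B3LYP-D3/TZVP; ours, on the set's geometries, are the bond orders and charges, at B3LYP-D3(BJ)/def2-SVP; the set assigned the saddle point to this reaction with a trained classifier, and it reports no path followed from it at a DFT level. How high is the barrier, and which of the two bonds that form and break is further along at the transition state?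

What does the reactant look like? It is a five-membered ring made of C9, C5, C8, C3 and N4. C9 carries a methyl group and a hydroxyl group, C5 is the carbonyl carbon, C8 and C3 share the ring double bond, and N4 sits between C3 and C9.

What is different in the product? C9, C3 and N4 now make a three-membered ring. C8 hangs from C3 as a side chain, and C5 stands at its end as the central carbon of a ketene.

Which bonds must change, then? C9-C3 forms and C9-C5 breaks. C5-C8 rises to a double bond, and C3-C8 drops to a single bond. In effect C9 exchanges one carbon neighbour for another.

What kind of transition state does that call for? The reacting atoms C9, C5, C8 and C3 form a ring of four atoms, with C9 placed between the carbon it gives up and the carbon it takes.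

How far is C9 from each of them there? The calculation gives C9-C3 at 1.99 Å and C9-C5 at 2.45 Å at the transition state.

Distances alone do not tell how much bonding remains, and bond orders do that job; by bond order is meant the Wiberg bond order in the IAO basis, by charge the IAO charge, at B3LYP-D3(BJ)/def2-SVP on the data set's geometries. What do they give for the two bonds at C9? The saddle point has a bond order of 0.49 for C9-C3 at the transition state and a bond order of 0.18 for C9-C5.

How does each value compare with that bond's whole change between reactant and product? On the shares: C9-C3 has made 52% of its change in bond order, and C9-C5 has made 80% of its change in bond order. C9-C5 is further along than C9-C3 at the transition state.

Has the side chain taken on its ketene character at the saddle point? The calculation gives a bond order of 1.57 for C5-C8 at the transition state and a bond order of 1.15 for C3-C8.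

Where does the saddle point stand between the two sides? On this point, this is a late transition state.

How do the two sides compare in energy? The calculation gives a 37.4 kcal/mol reaction energy in electronic energy at B3LYP-D3/TZVP in the gas phase (between the molecules of the two sides, each as the data set optimised it on its own).

How high is the climb? The calculation gives an 86.0 kcal/mol barrier in electronic energy at B3LYP-D3/TZVP in the gas phase (above the reactant as the data set optimised it on its own).

And the way back? For the back reaction the calculation gives a reverse barrier in electronic energy at B3LYP-D3/TZVP in the gas phase (above the product as the data set optimised it on its own) that comes to 48.6 kcal/mol.

Answer: a barrier of 86.0 kcal/mol in electronic energy at B3LYP-D3/TZVP in the gas phase (above the reactant as the data set optimised it on its own); C9-C5 further along than C9-C3 at the transition state.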